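The forecaster thought of a dipole meeting an alkene that bears an aldehyde group. What do the drawn structures alone say? The whole change reads `[CH:1]#[N+:4][CH2-:2].C[C:9](C=O)=[CH2:3]>>C[C@@:9]1(C=O)[CH:1]=[N:4][CH2:2][CH2:3]1`. To fix the names, partner A is `[CH:1]#[N+:4][CH2-:2]`, which bears C1, C2 and N4, and partner B is `[CH2:3]=[C:9](C)C=O`, which bears C3 and C9. In partner A, N4 stands between C1 and C2, and C2 carries the formal negative charge. In partner B, C3 is a methylene end, while C9 bears the methyl group and the formyl group. C1-C9 forms and C2-C3 forms, so a five-membered ring closes in `C[C@@]1(C=O)C=NCC1`.

How would somebody without a computer go on from here? The forecaster reasoned that the filled frontier orbital of the dipole would pair with the empty one of the enal. It reasoned that C2 should be the nucleophilic end of the dipole (probably a mistake, since in such a nitrile ylide that end is usually the nitrile carbon, C1), and that C3 should be the alkene carbon that conjugation with the aldehyde group depletes. C2-C3 was therefore expected to be the shorter of the two contacts at the saddle point. C1-C9 was expected to stay the longer one, since the forecaster judged C9 to be the less electrophilic carbon and the one encumbered by its two groups. On the height of the climb, the forecaster argued that the methyl group on C9 should add somewhat to the cost. It thought that a dipole of this reactive kind would still meet only a low barrier with such an alkene. The forecaster inferred that the saddle point should come early, because both contacts would still be short of their final lengths and the reaction should release much energy.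

What has to be known before any of this can be weighed? The geometry of the saddle point comes to mind at once. For the contact at the substituted carbon, the optimised structure, with the aldehyde carbonyl group s-trans to the reacting double bond, has a C1-C9 distance of 2.54 Å at the transition state. The forecast of 2.65 Å for C1-C9 is 0.11 Å longer than the calculated value and counts as a hit. The other contact joins the two methylene carbons, and here the same structure shows a C2-C3 distance of 2.37 Å. On this second length, the forecast of 2.20 Å for C2-C3 is 0.17 Å shorter than the calculated value. For scale, the finished ring has a C1-C9 distance of 1.54 Å at the product end of the path and a C2-C3 distance of 1.55 Å.

Which orbitals face each other? As to the frontier orbitals, the gap from the HOMO of partner B to the LUMO of partner A at B3LYP-D3(BJ)/def2-SVP, 6.7 eV, is larger than the gap from the HOMO of partner A to the LUMO of partner B at B3LYP-D3(BJ)/def2-SVP, 4.0 eV. Does charge pass between the molecules? A convention is needed here: by bond order is meant the Wiberg bond order in the IAO basis, by charge the IAO charge, at B3LYP-D3(BJ)/def2-SVP. By that count, partner A has given up 0.16 e of charge at the transition state.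

How high is the climb, and from where is it counted? The convention comes before any value: energies are given in electronic energy at ωB97M-V/def2-TZVP//B3LYP-D3(BJ)/def2-SVP in the gas phase, unless something else is named, and a barrier is counted from the separated molecules. What does it cost to bend each molecule into shape? In the calculation, the electronic distortion energy of partner A at B3LYP-D3(BJ)/def2-SVP in the gas phase, 10.8 kcal/mol, is larger than that of partner B, 3.9 kcal/mol. Against these costs stands an electronic interaction energy of -13.9 kcal/mol between the two distorted partners at the transition state at B3LYP-D3(BJ)/def2-SVP in the gas phase. At the level of the geometry itself the result is a barrier of 0.9 kcal/mol in electronic energy above the separated molecules at B3LYP-D3(BJ)/def2-SVP in the gas phase. What lies on the far side of the saddle point? The ring closure comes with a reaction energy in electronic energy between the separate, relaxed molecules of the two sides at ωB97M-V/def2-TZVP//B3LYP-D3(BJ)/def2-SVP in the gas phase that comes to -71.4 kcal/mol. The refined energy on the same geometry yields a barrier of 3.8 kcal/mol in electronic energy above the separated molecules at ωB97M-V/def2-TZVP//B3LYP-D3(BJ)/def2-SVP in the gas phase. Set beside that value, the blind forecast of 8.0 kcal/mol for the barrier in electronic energy above the separated molecules at ωB97M-V/def2-TZVP//B3LYP-D3(BJ)/def2-SVP in the gas phase lies 4.2 kcal/mol over the calculated value.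

How far have the bonds come at the saddle point? For the one contact, C1-C9 stands at 16% of its change in bond order at the transition state, and for the other, C2-C3 stands at 27% of its change in bond order. The alkene bond and the dipole's own bond can be asked the same question: the computed values are a C9-C3 bond order of 1.59 and an N4-C2 bond order of 1.43. Over the pair of new bonds, the two forming bonds have made 21% of their change in bond order on average. The calculation also finds that along the path the bonds change in one stage, with a synchronicity of 0.75 at the transition state. Where, then, does the saddle point lie on the way from the two molecules to the ring? The blind forecast that the transition state would be early holds: the saddle point is early.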